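Student: When somebody quotes "the barrier" for this cycloaddition, which number do they mean?

Tutor: Let us begin with the molecules as drawn. One is `[CH:6]#[N+:9][CH2-:1]`, three heavy atoms in a row, with the methylene end C1 carrying the formal negative charge and N9 the positive one. The other is `[CH2:5]=[C:8](C)C=O`. Its alkene carbon C8 carries a methyl group and the aldehyde group, while C5 is a plain methylene end. In the step C6-C5 forms and C1-C8 forms, and the ring `C[C@@:8]1(C=O)[CH2:5][CH:6]=[N:9][CH2:1]1` closes with C8 as a carbon bearing four carbon neighbours.

A forecaster who saw only the structures reasoned that the dipole is very high in energy, so that the climb should be low. It expected the methyl and aldehyde groups on C8 to get in the way of the bond from C1, and it thought that C8 is not the carbon best placed to take up charge from C1. It reasoned that the aldehyde would neither help nor hurt much. For the reaction energy, the forecaster argued that two new carbon-carbon single bonds are bought with pi bonding only, and that the loss of conjugation in the enal should trim the release a little.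

Now the convention: energies are given in electronic energy at ωB97M-V/def2-TZVP//B3LYP-D3(BJ)/def2-SVP in the gas phase, unless something else is named, and a barrier is counted from the separated molecules. For the saddle point, which has the aldehyde's carbonyl group s-trans to the reacting double bond, the calculation finds a barrier in electronic energy above the separated molecules at ωB97M-V/def2-TZVP//B3LYP-D3(BJ)/def2-SVP in the gas phase that comes to 2.7 kcal/mol. On the height of the climb, the blind forecast of 10.0 kcal/mol for the barrier in electronic energy above the separated molecules at ωB97M-V/def2-TZVP//B3LYP-D3(BJ)/def2-SVP in the gas phase lies 7.3 kcal/mol over the calculated value. The product side shows a -72.7 kcal/mol reaction energy in electronic energy between the separate, relaxed molecules of the two sides at ωB97M-V/def2-TZVP//B3LYP-D3(BJ)/def2-SVP in the gas phase. The blind forecast of -60.0 kcal/mol for the reaction energy in electronic energy between the separate, relaxed molecules of the two sides at ωB97M-V/def2-TZVP//B3LYP-D3(BJ)/def2-SVP in the gas phase lies 12.7 kcal/mol over the calculated value.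

The zero of the count is one thing that can be moved. The two partners form a complex on their way in, and from there the same saddle point has a barrier in electronic energy above the complex of the two partners at ωB97M-V/def2-TZVP//B3LYP-D3(BJ)/def2-SVP in the gas phase that comes to 6.6 kcal/mol.

The level of theory is another. With the saddle point and the minima on both sides kept as optimised at B3LYP-D3(BJ)/def2-SVP, the barrier in electronic energy above the separated molecules in the gas phase comes to -0.7 kcal/mol at B3LYP-D3(BJ)/def2-SVP, -1.9 kcal/mol at B3LYP-D3(BJ)/6-31G(d), 3.4 kcal/mol at ωB97X-D/def2-TZVP and 2.7 kcal/mol at ωB97M-V/def2-TZVP. Set against the geometry's own level, in electronic energy in the gas phase, the change from B3LYP-D3(BJ)/def2-SVP to ωB97X-D/def2-TZVP//B3LYP-D3(BJ)/def2-SVP raises the barrier, counted from the separated molecules, by 4.0 kcal/mol. For the other double-zeta basis, in electronic energy in the gas phase, the change from B3LYP-D3(BJ)/def2-SVP to B3LYP-D3(BJ)/6-31G(d)//B3LYP-D3(BJ)/def2-SVP lowers the barrier, counted from the separated molecules, by 1.2 kcal/mol.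

The medium comes last. Going from the gas phase to the SMD (solvation model based on density) continuum model of acetonitrile at B3LYP-D3(BJ)/def2-SVP, in electronic energy, moves the barrier, counted from the separated molecules, by 0.3 kcal/mol, which counts as about the same. As for toluene, going from the gas phase to the SMD (solvation model based on density) continuum model of toluene at B3LYP-D3(BJ)/def2-SVP, in electronic energy, moves the barrier, counted from the separated molecules, by 0.3 kcal/mol, which counts as about the same.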